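Which groups sit on or next to the reacting atoms of `C[C:7]([CH3:4])=[C:9](C)[N-:3][N+:5]#[C:6]c1cccc(Cl)c1>>C[C:7](=[CH2:4])/[C:9](C)=[N:3]\[N:5]=[CH:6]\c1cccc(Cl)c1`? C4 is a methyl carbon on C7, and H4 is one of its three hydrogens. C7 carries a second methyl group and is double-bonded to C9, which carries a third methyl group and N3. At the other end of the chain, N3 is bonded to N5, N5 is triple-bonded to C6, and C6 carries a phenyl ring with chlorine at its meta position. N3 bears the formal negative charge and N5 the formal positive charge.

As drawn, from left to right, this step is a [1,6] shift of hydrogen from a methyl group, cis to the dipole on the far carbon of the vinyl group, to the nitrile carbon of an N-vinyl nitrile imine, giving an azine. This shift is one of two rival steps of this nitrile imine, and this calculation does not show it to beat the other, ring closure to a 4H-pyrazole.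

Which bonds to hydrogen are gone and which are new on the product side? H4-C4 breaks and H4-C6 forms, as H4 passes from C4 to C6.

What becomes of the two carbons at the ends of that shift? C6 now bears the former H4, the chlorophenyl ring and N5, and N5-C6 is drawn as a double bond in place of the triple bond. C4, left with two hydrogens, is a methylene end, and C4-C7 rises to a double bond.

What happens along the atoms between them? C7-C9 drops to a single bond and C9-N3 rises to a double bond. The drawn product carries no formal charge on N3 or N5.

What is the molecule on the right? It is the azine, each of its two nitrogens double-bonded to a carbon, with an alkenyl group on C9 that ends in the methylene carbon C4.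

A reaction energy is the difference between the reactant and the product, each at its lowest located minimum; the comparison is of electronic energies in the gas phase; both levels are run on one set of geometries, from B3LYP-D3(BJ)/def2-SVP. This step's reaction energy reads -24.8 kcal/mol at M06-2X/def2-TZVP and -30.4 kcal/mol at ωB97M-V/def2-TZVP: the reaction energy shifts by -5.6 kcal/mol. Over 99 counted steps of this class, the median shift is -3.7 kcal/mol, with eight of ten between -5.1 kcal/mol and -2.9 kcal/mol; this step is among those counted and lies under that span. As to a further step of the class, the estimate of the reaction energy at ωB97M-V/def2-TZVP is the value at M06-2X/def2-TZVP less 3.7 kcal/mol; 1.4 kcal/mol is the margin, as far as that span reaches from the median; the margin is on the shift between the two levels alone, not on how accurate either level is. This step by the rule: -24.8 kcal/mol less 3.7 kcal/mol comes to -28.5 kcal/mol, where ωB97M-V/def2-TZVP gives -30.4 kcal/mol, 1.9 kcal/mol away, outside the margin; without the median shift the two values lie 5.6 kcal/mol apart.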